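In `C[C@@:9]1(C#N)[CH2:3][CH:7]=[N:4]1>>C/[C:9](C#N)=[N:4]/[CH:7]=[CH2:3]`, a methyl group and a cyano group sit on C9, while the other two ring carbons carry no group: C3 is a methylene carbon and C7 bears one hydrogen. The reactant is a four-membered ring of three carbons and one nitrogen, in which C9 is joined to C3 and to N4, and C7 is joined to C3 and, by the ring's one double bond, to N4. C9 holds four different substituents and is a stereocentre as drawn. The reaction is a ring opening: C3-C9 breaks, C3-C7 rises to a double bond, N4-C9 rises to a double bond, and C7-N4 drops to a single bond. The product is an open chain, with the C7-N4 single bond standing between the two new double bonds and C3 as the methylene end of the chain.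

For this reaction's class there is a card (a summary in numbers, counted over reactions of one class), made from 46 reactions that we computed ourselves; as drawn, each is a four-electron ring opening of a 1-azetine; these reactions all start from a 1-azetine with a methoxy or phenyl group at position 2 and a group at position 4, or a 4-methyl-1-azetine with a second group at position 4; for each the path counted is the one that forms the new carbon-nitrogen double bond in the (Z) form. Electronic energies throughout, at ωB97M-V/def2-TZVP//B3LYP-D3(BJ)/def2-SVP in the gas phase; barriers are measured from the minimum at the reactant end of the path. The barriers on the card centre on a median of 37.6 kcal/mol and, for eight of ten, stay between 35.7 kcal/mol and 41.6 kcal/mol. For a member left out, the estimate by the others' median lies 1.8 kcal/mol from its calculated barrier on the mean; it comes within two kcal/mol for 65% of the members. For this reaction, left out of the count, the card says 37.7 kcal/mol. This reaction's barrier from the calculation itself is 36.4 kcal/mol. Against the card's middle eight tenths this barrier lies inside the span. At 1.3 kcal/mol too high, the estimate's miss is smaller than the card's mean error of 1.8 kcal/mol. At the saddle point, C3-C9 spans 2.15 Å to 2.19 Å over the card's middle eight tenths, is estimated at 2.17 Å and calculated at 2.15 Å.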